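Student: Looking only at the drawn structures of `C=[C:7](/[N:5]=[CH:2]\N)[C:1](C)=O>>C=[C:7]=[N:5][CH:2](N)[C:1](C)=O`, how high a barrier and what kind of saddle point would somebody guess, and how does that sit beside the calculation?

Tutor: The forecaster thought of an acetyl group shifting from one carbon to another across a nitrogen atom. It reasoned that an acyl carbon should be a good migrating group, since the carbonyl carbon could take up electron density from the nitrogen and from the receiving carbon. The forecaster pictured a puckered ring of four atoms at the saddle point. It reasoned that the amino group would push electron density toward the receiving carbon, so the shift should be easier than the shift of a plain alkyl group. The forecaster expected the product to lie above the reactant, because the cumulated product would lack the conjugation that it saw in the reactant. The forecaster inferred that the transition state should then be late, with the forming bond expected to be somewhat shorter than the breaking one. For the barrier, the forecaster assumed a customary range for four-centre acyl shifts, and it expected the energy cost of the product to push the value toward the top of that range.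

Now set the drawings side by side. In the reactant `C=[C:7](/[N:5]=[CH:2]\N)[C:1](C)=O` the acetyl carbon C1 is bonded to C7, which also carries a terminal methylene group and N5. In the product `C=[C:7]=[N:5][CH:2](N)[C:1](C)=O` C1 is bonded to C2, the carbon that carries the amino group. Between the two pictures C1-C2 forms and C1-C7 breaks. C7-N5 rises to a double bond, and C2-N5 drops to a single bond. The reacting atoms C1, C7, N5 and C2 make up a ring of four atoms at the transition state.

The geometry comes next. The calculation places C1-C2 at 2.14 Å and C1-C7 at 2.13 Å at the transition state. A word on the quantities that describe the bonding: charges are IAO charges and bond orders are Wiberg bond orders in the IAO basis, at B3LYP-D3(BJ)/def2-SVP on the data set's geometries. On how far each changing bond has come: C1-C2 has made 34% of its change in bond order at the transition state, and C1-C7 has made 66% of its change in bond order. The calculation adds that on average the two forming and breaking bonds stand at 50% of their change in bond order. For the two bonds to nitrogen the calculation gives a C7-N5 bond order of 1.46 and a C2-N5 bond order of 1.27.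

Now the question of height can be asked, and a convention is needed: unless something else is named, an energy here is an electronic energy at B3LYP-D3/TZVP in the gas phase, and a barrier is counted from the reactant as the data set optimised it on its own. The RGD1 data set reports no path followed from this saddle point at a DFT level; it assigned the saddle point to this reaction with a trained classifier; the energies, at B3LYP-D3/TZVP, are the set's own, and the bond orders and charges are ours, at B3LYP-D3(BJ)/def2-SVP on the set's geometries. For the forward direction the calculation gives an 86.4 kcal/mol barrier in electronic energy at B3LYP-D3/TZVP in the gas phase (above the reactant as the data set optimised it on its own). For the two sides it gives a reaction energy in electronic energy at B3LYP-D3/TZVP in the gas phase (between the molecules of the two sides, each as the data set optimised it on its own) that comes to 16.6 kcal/mol. For the way back it gives a 69.8 kcal/mol reverse barrier in electronic energy at B3LYP-D3/TZVP in the gas phase (above the product as the data set optimised it on its own).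

That leaves the verdicts, item by item. On the forming bond: the blind forecast of 2.05 Å for C1-C2 at the transition state is 0.09 Å shorter than the calculated value and counts as a hit. On the breaking bond: the forecast of 2.10 Å for C1-C7 is 0.03 Å shorter than the calculated value and counts as a hit. On the character of the saddle point: the blind forecast that the transition state would be late does not hold: this is a central transition state. On the height: the blind forecast of 38.0 kcal/mol for the barrier in electronic energy at B3LYP-D3/TZVP in the gas phase (above the reactant as the data set optimised it on its own) lies 48.4 kcal/mol under the calculated value.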